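`CO[c:8]1o[cH:6][cH:4][cH:5]1.C1COC([CH:7]=[O:1])O1>>CO[C@:8]12O[C@H:6]([CH:4]=[CH:5]1)[O:1][C@@H:7]2C1OCCO1`

`Br[c:8]1o[cH:6][cH:4][cH:5]1.C1COC([CH:7]=[O:1])O1>>Br[C@@:8]12O[C@@H:6]([CH:4]=[CH:5]1)[O:1][C@H:7]2C1OCCO1`

The two reactions shown share their class: either one, taken from left to right as drawn, is a hetero-Diels-Alder reaction of a diene with a heterodienophile.

The single change between the two structures is the group on C8: the methoxy member has a methoxy group on that carbon, the bromo member a bromine atom. The left-hand side of each reaction holds two molecules: a furan ring bearing this group on C8, and an aldehyde whose carbonyl carbon C7, doubly bonded to O1, carries a dioxolane ring. In the furan ring, C8 and C6 are the two carbons bonded to the ring oxygen; C8 is doubly bonded to C5, C6 is doubly bonded to C4, and C5 is singly bonded to C4. The right-hand side holds one bicyclic molecule. It has two bonds that the left-hand side lacks, C8-C7 and C6-O1, and a six-membered ring closes through C8, C7, O1, C6, C4 and C5. C7-O1 drops to a single bond, as do C8-C5 and C4-C6, while C5-C4 rises to a double bond. No bond is lost outright. On both sides the changed group sits directly on C8, an atom whose bonds change; on the right-hand side, C8 holds it alongside the ring oxygen, C5 and C7.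

The four reaction energies are electronic energies, computed for the gas phase; structures are not part of the comparison: reactants and products are those optimised at B3LYP-D3(BJ)/def2-SVP for both levels; two reaction energies within 1.0 kcal/mol of each other are too close to call; otherwise the more negative one is named as the lower; a reaction energy is, for both members, the difference between the separate, relaxed molecules of the two sides, left-hand side subtracted from right-hand side.

At B3LYP-D3(BJ)/def2-SVP, -2.5 kcal/mol is computed as the reaction energy of the methoxy member, -1.0 kcal/mol as that of the bromo member; the methoxy member's reaction energy is the lower of the two, by 1.5 kcal/mol.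

For the reaction energy at ωB97M-V/def2-TZVP the calculation returns -5.7 kcal/mol for the methoxy member and -4.0 kcal/mol for the bromo member; the two differ by 1.7 kcal/mol, with the methoxy member the lower.

Subtracting the methoxy member's reaction energy from the bromo member's gives the energy of a formal exchange: the bromo member's reaction forwards, the methoxy member's backwards.

The shifts from B3LYP-D3(BJ)/def2-SVP to ωB97M-V/def2-TZVP are -3.2 kcal/mol (the methoxy member) and -3.0 kcal/mol (the bromo member); the difference was +1.5 kcal/mol and becomes +1.7 kcal/mol: a change of 0.2 kcal/mol.

For this class the count runs over 1,499 pairs, which draw on 1,358 reactions: a reaction energy shifts by 1.3 kcal/mol in the median, a difference by 0.5 kcal/mol (sizes only); eight in ten differences change by 1.3 kcal/mol at most; a lower member can be named at B3LYP-D3(BJ)/def2-SVP in 1,075 pairs: at ωB97M-V/def2-TZVP the same member is lower in 960, the other in 2, and the call is too close in 113; the pairs counted for the class include this pair.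

If a further pair from the class is to be judged, the difference at B3LYP-D3(BJ)/def2-SVP serves as the estimate at ωB97M-V/def2-TZVP, to within 1.3 kcal/mol eight times out of ten; of the 1,075 ranked pairs the ranking survives in 960; single reaction energies are shifted at least twice as much, 1.3 kcal/mol against 0.5 kcal/mol in the median; the 1.3 kcal/mol reflects how the differences scatter, not how accurate either level is.

For this pair the rule is off by 0.2 kcal/mol, a miss within the 1.3 kcal/mol that covers eight pairs in ten; at B3LYP-D3(BJ)/def2-SVP as at ωB97M-V/def2-TZVP, the lower reaction energy belongs to the methoxy member.

How often such an estimate holds was counted on some computed cases of the class; for further cases it may hold less often.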